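Two groups sit directly on the reacting ring of `CC(=O)OCc1ccccc1-[c:2]1[n:6][n:8][n:7](C)[n:3]1`: a methyl group on N7 and a substituted benzene ring on C2. That benzene ring carries an acetoxymethyl group, a methylene joined through oxygen to an acetyl group, on the ring carbon next to the one that holds C2. The ring that reacts is a tetrazole, with five atoms: four nitrogens and one carbon. With the labels in place, the starting material reads `CC(=O)OCc1ccccc1-[c:2]1[n:6][n:8][n:7](C)[n:3]1`. Going round the ring from the carbon, the atoms run C2, N6, N8, N7, N3 and back to C2. So N3 and N6 flank C2, and N7 with its methyl group stands between N8 and N3. No ring atom carries a hydrogen.

The whole change is written as `CC(=O)OCc1ccccc1-[c:2]1[n:6][n:8][n:7](C)[n:3]1>>CC(=O)OCc1ccccc1[C:2]#[N+:3][N-:7]C.[N:6]#[N:8]`. The ring opens at two places: C2-N6 breaks and N7-N8 breaks, and this cuts N6 and N8 out of the ring as a pair. That pair leaves as dinitrogen, `[N:6]#[N:8]`, with N8-N6 drawn as a triple bond. No new bond appears between atoms that were apart in the ring. What remains is an open chain, the nitrile imine `C[N-:7][N+:3]#[C:2]c1ccccc1COC(C)=O`. It runs from the benzene ring through C2 and N3 to N7, with C2-N3 drawn as a triple bond. N3 now has a formal plus charge and N7 a formal minus charge. The groups all stay on the atoms that held them: the benzene ring on C2, the methyl group on N7, and the acetoxymethyl group on the neighbouring ring carbon. None of the bonds of the acetoxymethyl group is among those that change, so the acetate arrives in the product as it was drawn in the tetrazole. One starting molecule gives two products.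

This reaction's class has a card, which rests on 39 reactions of our own computing; each is, as drawn, a loss of dinitrogen from a 2,5-disubstituted tetrazole to a nitrile imine, and has a path that joins its two ends; all of them have an acceptor group, an alkyl group or a substituted alkyl group as their varied group; the card was counted without this reaction, of which the same holds. At ωB97M-V/def2-TZVP//B3LYP-D3(BJ)/def2-SVP in the gas phase, all energies are electronic; a barrier counts from the minimum at the reactant end of the path. On the card the middle eight tenths of the barriers run from 45.7 kcal/mol to 52.9 kcal/mol, around a median of 51.5 kcal/mol: that median is the estimate for this reaction. The card's test on itself: each member is left out in turn and given the median of the others; the mean absolute error is 2.3 kcal/mol, and 79% of the estimates lie within two kcal/mol. Computed for this reaction itself, the barrier is 49.3 kcal/mol. That lies inside the span of the card's middle eight tenths. At 2.2 kcal/mol too high, the estimate's miss is about as large as the card's mean error of 2.3 kcal/mol. At the saddle point, C2-N6 measures 1.78 Å to 1.83 Å in eight of ten of the card's reactions; the estimate, their median, is 1.81 Å, the calculated length 1.79 Å, 0.02 Å apart; N7-N8 measures 2.13 Å to 2.26 Å in eight of ten of the card's reactions; the estimate, their median, is 2.16 Å, the calculated length 2.16 Å, 0.00 Å apart. Judged by how far the bond changes have come, the transition state is late.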